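`COc1ccc(/[C:2](C)=[S+:1]/[O-:4])cc1.FC(F)(F)[C:8]#[CH:9]`

Five atoms make up the ring in which the bonds change: C2, S1 and O4 from the sulfine, C8 and C9 from the alkyne. Drawn out, the reaction is `COc1ccc(/[C:2](C)=[S+:1]/[O-:4])cc1.FC(F)(F)[C:8]#[CH:9]>>COc1ccc([C@:2]2(C)[S:1][O:4][CH:9]=[C:8]2C(F)(F)F)cc1`. The step drawn here, read from left to right, is a 1,3-dipolar cycloaddition of a sulfine (a thiocarbonyl oxide) to an alkyne.

I start with the left side, as I would with any reaction scheme. The sulfine is `COc1ccc(/[C:2](C)=[S+:1]/[O-:4])cc1`. C2 carries a methyl group and a para-methoxyphenyl ring and is double-bonded to S1, and S1 is bonded to O4. As drawn, S1 has a formal positive charge and O4 a formal negative one. The alkyne is `[CH:9]#[C:8]C(F)(F)F`. C8 carries the trifluoromethyl group, C9 carries the only hydrogen, and a triple bond joins the two.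

Now the right side, `COc1ccc([C@:2]2(C)[S:1][O:4][CH:9]=[C:8]2C(F)(F)F)cc1`. Two new bonds close the ring: C2-C8 and O4-C9. C2-S1 drops to a single bond. C8-C9 is drawn there as a double bond, and S1 and O4 carry no formal charge. C2 now holds four different groups: the methyl group, the aryl ring, S1 and C8. The trifluoromethyl group stands on the ring carbon next to C2, and the hydrogen stands on the ring carbon next to O4.

That leaves a few things to ask. Where on the path does the transition state lie, and how high is it? In how many stages do the bonds change? Where does each of the two new bonds reach half of its change?

Some bookkeeping comes before any energy: unless something else is named, an energy here is an electronic energy at B3LYP-D3(BJ)/def2-SVP in the gas phase, and a barrier is counted from the complex of the two partners. For judging how far a bond has changed, the bond orders are of Wiberg's kind, in the IAO basis.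

Walking the path from the reactant end, I go to the top of the climb. The transition state comes at 36% of the stretch of the path in which the bonds change. Judged by how far the bond changes have come, the transition state is early. The climb to that saddle point comes out as a barrier in electronic energy above the complex of the two partners at B3LYP-D3(BJ)/def2-SVP in the gas phase that comes to 15.7 kcal/mol. Beside it stands a barrier in electronic energy above the complex of the two partners at ωB97M-V/def2-TZVP//B3LYP-D3(BJ)/def2-SVP in the gas phase that comes to 23.0 kcal/mol.

Next, the bond changes along the path. Along the path the bonds change in one stage. Bond by bond, C2-C8 reaches half of its change at 55% of the stretch of the path in which the bonds change, and O4-C9 reaches half of its change at 47% of that stretch.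

Now look at the two distances across the ring, C2-C8 and O4-C9, and at their bond orders. At 51% of the stretch of the path in which the bonds change the electronic energy at B3LYP-D3(BJ)/def2-SVP in the gas phase is 11.4 kcal/mol above the complex of the two partners, with C2-C8 at 2.27 Å (bond order 0.42), O4-C9 at 1.77 Å (0.64). The place to look at next lies near the close of that stretch, and the eye goes again to the same pair of new bonds. At 98% of that stretch the energy is -37.5 kcal/mol, with C2-C8 at 1.67 Å (bond order 0.91), O4-C9 at 1.37 Å (1.08). At 98% of that stretch the path is not yet at its end: the energy there lies 16.7 kcal/mol above the minimum at the product end of the path. The whole step has a reaction energy in electronic energy between the minima at the two ends of the path at B3LYP-D3(BJ)/def2-SVP in the gas phase that comes to -54.2 kcal/mol. The def2-SVP basis is too small for the bonds of oxidised sulfur. B3LYP-D3(BJ)/def2-SVP puts this step's reaction energy too low: on the same geometries ωB97M-V/def2-TZVP gives -47.3 kcal/mol.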